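`Clc1ccccc1[C:4](=[CH2:1])[N-:9][N+:2]#[C:3]c1ccccc1>>Clc1ccccc1[C:4]1=[N:9][N:2]=[C:3](c2ccccc2)[CH2:1]1`

`FC(F)[C:4](=[CH2:1])[N-:9][N+:2]#[C:3]c1ccccc1>>FC(F)[C:4]1=[N:9][N:2]=[C:3](c2ccccc2)[CH2:1]1`

Read from left to right, both reactions drawn here are of one class: each is a 1,5-electrocyclisation of an N-vinyl nitrile imine.

One group separates the two structures: the 2-chlorophenyl member has a 2-chlorophenyl ring on C4, and the difluoromethyl member has a difluoromethyl group on that same carbon. The rest of the drawing is shared. Each starting material is an open chain. C1 is a terminal methylene, double-bonded to C4. C4 is bonded to N9, which carries the negative charge as drawn. N9 is bonded to N2, which carries the positive charge, and N2 is triple-bonded to C3, which holds a plain phenyl ring.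

The two ends of the chain meet. C3-C1 forms, and that is the one new bond; as drawn, no bond breaks. In the same step C4-C1 drops to a single bond and N9-C4 rises to a double bond. C3-N2 is triple in the starting material and double in the product, as drawn.

The changed group sits directly on C4, an atom whose bonds to C1 and N9 both change, and next to C1, one end of the new bond. In the 2-chlorophenyl member the chlorine stands on the ring carbon beside the one attached to C4. In the difluoromethyl member C4 is attached to a carbon bearing two fluorines and one hydrogen.

Each product is a neutral five-membered ring with two adjacent nitrogens. On that ring, C3 holds the phenyl ring, C4 holds the changed group, and C1 is a methylene.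

A barrier means, for both members, the height above the reactant at its lowest located minimum; no lower barrier is named where the two lie within 1.0 kcal/mol; each structure is the one optimised in the gas phase, and the solvent model is laid on it by a single point; the numbers compared are electronic energies at B3LYP-D3(BJ)/def2-SVP.

The 2-chlorophenyl member comes to a barrier of 15.3 kcal/mol in the gas phase, the difluoromethyl member to one of 18.2 kcal/mol: the 2-chlorophenyl member has the lower one, by 2.9 kcal/mol.

In a conductor-like polarizable continuum model of toluene the barrier is 15.3 kcal/mol for the 2-chlorophenyl member and 17.9 kcal/mol for the difluoromethyl member; the gap is 2.6 kcal/mol, and the lower barrier is the 2-chlorophenyl member's.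

From the gas phase to the conductor-like model of toluene the 2-chlorophenyl member's barrier moves by 0.0 kcal/mol and the difluoromethyl member's by -0.3 kcal/mol: the gap (the difluoromethyl member's barrier less the 2-chlorophenyl member's) goes from +2.9 kcal/mol to +2.6 kcal/mol and so moves by 0.3 kcal/mol.

Taking the counted pairs of the class together, 86 pairs of 59 reactions, barriers move by 0.3 kcal/mol in the median, gaps by 0.2 kcal/mol, each taken without its sign; in eight of ten pairs the gap moves by 0.4 kcal/mol at most; among the 41 pairs with a called gap in the gas phase the order is the same in the conductor-like model of toluene for 32, the other way round for none and too close to call for 9; this pair is among those counted.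

For a further pair of this class, the gap in the gas phase stands for the gap in the conductor-like model of toluene, give or take 0.4 kcal/mol in eight cases of ten; a barrier by itself moves by 0.3 kcal/mol in the median, more than a gap (0.2 kcal/mol) but less than twice as far; how true the continuum model is lies outside these numbers.

For this pair the gap's move is 0.3 kcal/mol: within the 0.4 kcal/mol of eight in ten; the 2-chlorophenyl member has the lower barrier in the gas phase and in the conductor-like model of toluene alike: the order holds.

How often such an estimate holds was counted on some computed cases of the class; for further cases it may hold less often.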